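In `CC(C)(C)[CH:6]=[C:8]=O` a tert-butyl group sits on C6, which carries one hydrogen and is double-bonded to C8, the central carbon of the ketene unit and the carbon that bears the oxygen. In `FC(F)(F)C=[C:4]=[O:2]` C4 is double-bonded to O2, and the neighbouring carbon of C4 bears a trifluoromethyl group and one hydrogen. The two molecules are joined in `CC(C)(C)[CH:6]=[C:8]=O.FC(F)(F)C=[C:4]=[O:2]>>CC(C)(C)[C@H:6]1[C:8](=O)[O:2]/[C:4]1=C/C(F)(F)F`. C6-C4 forms and C8-O2 forms. C6-C8 drops to a single bond, and C4-O2 drops to a single bond. The drawn product holds a four-membered ring with one oxygen atom in it, and a carbon-carbon double bond stands outside that ring.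

The step drawn here, read from left to right, is a [2+2] cycloaddition of two ketenes to a 4-alkylidene beta-lactone (the diketene type).

How high is the barrier of this step, and which quantity is meant when one speaks of it? What follows is electronic energy at ωB97M-V/def2-TZVP on geometries from B3LYP-D3(BJ)/def2-SVP in the gas phase wherever nothing else is named, with each barrier counted from the separated molecules. Computed on this basis, the step has a barrier of 11.0 kcal/mol in electronic energy above the separated molecules at ωB97M-V/def2-TZVP//B3LYP-D3(BJ)/def2-SVP in the gas phase.

Zero-point energy is the vibrational energy that a molecule keeps even in its lowest vibrational state. With that term in place, the calculation finds a barrier of 12.8 kcal/mol in electronic energy with zero-point energy above the separated molecules at ωB97M-V/def2-TZVP//B3LYP-D3(BJ)/def2-SVP in the gas phase. What of enthalpy? Here the step shows a barrier of 12.0 kcal/mol in enthalpy above the separated molecules at ωB97M-V/def2-TZVP//B3LYP-D3(BJ)/def2-SVP in the gas phase. And free energy? The calculation places the step at a barrier of 26.4 kcal/mol in free energy (harmonic, 1 atm) above the separated molecules at ωB97M-V/def2-TZVP//B3LYP-D3(BJ)/def2-SVP in the gas phase. How does the treatment of low modes enter? The step then has a barrier of 27.0 kcal/mol in free energy (low modes after Grimme, 1 atm) above the separated molecules at ωB97M-V/def2-TZVP//B3LYP-D3(BJ)/def2-SVP in the gas phase. What does the standard state change? The two remaining numbers are a barrier of 24.5 kcal/mol in free energy (harmonic, 1 M) above the separated molecules at ωB97M-V/def2-TZVP//B3LYP-D3(BJ)/def2-SVP in the gas phase and a barrier of 25.1 kcal/mol in free energy (low modes after Grimme, 1 M) above the separated molecules at ωB97M-V/def2-TZVP//B3LYP-D3(BJ)/def2-SVP in the gas phase.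

What do other methods give on the same geometries? The barrier in electronic energy above the separated molecules in the gas phase, always with the saddle point and the minima on both sides as optimised at B3LYP-D3(BJ)/def2-SVP, comes to 8.7 kcal/mol at B3LYP-D3(BJ)/def2-SVP, 13.1 kcal/mol at B3LYP-D3(BJ)/def2-TZVP, 5.9 kcal/mol at PBE0-D3(BJ)/def2-SVP and 11.0 kcal/mol at ωB97M-V/def2-TZVP. Two of these entries can also be read as shifts. Set against B3LYP-D3(BJ)/def2-SVP, B3LYP-D3(BJ)/def2-TZVP//B3LYP-D3(BJ)/def2-SVP raises the barrier, counted from the separated molecules, by 4.4 kcal/mol, both in electronic energy in the gas phase. Set against B3LYP-D3(BJ)/def2-SVP, PBE0-D3(BJ)/def2-SVP//B3LYP-D3(BJ)/def2-SVP lowers the barrier, counted from the separated molecules, by 2.8 kcal/mol, both in electronic energy in the gas phase.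

What does a continuum around the molecules do to the barrier? Going from the gas phase to a conductor-like polarizable continuum model of acetonitrile at B3LYP-D3(BJ)/def2-SVP, in electronic energy, lowers the barrier, counted from the separated molecules, by 5.5 kcal/mol, and going from the gas phase to the SMD (solvation model based on density) continuum model of acetonitrile at B3LYP-D3(BJ)/def2-SVP, in electronic energy, lowers the barrier, counted from the separated molecules, by 5.9 kcal/mol. A second pair of continuum models comes next. Going from the gas phase to a conductor-like polarizable continuum model of toluene at B3LYP-D3(BJ)/def2-SVP, in electronic energy, lowers the barrier, counted from the separated molecules, by 2.9 kcal/mol, and going from the gas phase to the SMD (solvation model based on density) continuum model of toluene at B3LYP-D3(BJ)/def2-SVP, in electronic energy, lowers the barrier, counted from the separated molecules, by 2.1 kcal/mol.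

Where does the step lead? The path ends at the ring product, with a reaction energy in electronic energy between the minima at the two ends of the path at ωB97M-V/def2-TZVP//B3LYP-D3(BJ)/def2-SVP in the gas phase that comes to -27.2 kcal/mol, beside a reaction energy in electronic energy between the minima at the two ends of the path at B3LYP-D3(BJ)/def2-SVP in the gas phase that comes to -25.7 kcal/mol.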